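`CCOC(=O)[CH2:8][C:5](=O)[CH:3]=[N+:7]=[N-:9]`

On the left of the arrow a diazo group sits on C3, a ketone carbonyl on C5 and an ethyl ester group on C8: `CCOC(=O)[CH2:8][C:5](=O)[CH:3]=[N+:7]=[N-:9]>>CCOC(=O)[CH2:8][CH:3]=[C:5]=O.[N:7]#[N:9]`. Read along its chain, the reactant `CCOC(=O)[CH2:8][C:5](=O)[CH:3]=[N+:7]=[N-:9]` runs from the ethyl ester group through the methylene carbon C8 to the carbonyl carbon C5, then on to C3 and out to N7 and N9. C3 carries one hydrogen beside its bonds to C5 and N7. C5 carries its carbonyl oxygen beside its bonds to C3 and C8. C8 carries two hydrogens beside its bonds to C5 and to the carbonyl carbon of the ester group. N7 bears the formal positive charge and N9 the formal negative one.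

The step drawn here, read from left to right, is a Wolff rearrangement.

Which bonds between the labelled atoms are made, and which are lost? One bond forms: C8-C3 is the new bond. Two bonds break: C8-C5 and C3-N7. The methylene carbon C8 thus leaves C5, taking the ester group with it, and lands on C3, the carbon that gives up N7.

What becomes of the bonds that stay in place? C5-C3, drawn single on the left, rises to a double bond. N7-N9, drawn double on the left, rises to a triple bond. The carbonyl oxygen stays on C5.

What stands on the right of the arrow? One molecule has become two: the ketene `CCOC(=O)[CH2:8][CH:3]=[C:5]=O` and dinitrogen `[N:7]#[N:9]`. In the ketene, C5 has two neighbours, C3 and its oxygen, with a double bond to each. C3 keeps its hydrogen and now carries C8. C8 still holds its two hydrogens and the ester group. Neither product carries a formal charge.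

And the ethyl ester group itself? None of its bonds is among those that change. It stands next to the reacting atoms on both sides of the arrow, joined to C8 as drawn.

A bond's progress is the share made of its change in Wiberg bond order from end to end of the path; the energies, electronic, in the gas phase, at B3LYP-D3(BJ)/def2-SVP, count from the minimum at the reactant end of the path. The barrier comes to 48.2 kcal/mol, the reaction energy to -22.8 kcal/mol. The saddle point has C8-C3 at 2.24 Å (bond order 0.20), C8-C5 at 1.65 Å (bond order 0.73) and C3-N7 at 2.21 Å (bond order 0.20). At the saddle point the three forming and breaking bonds have come 43% of their way on the mean; its class, 90 steps computed alike, has a median of 40%, with eight of ten from 39% to 41%: this step lies over the upper end of that span. These steps split at their median reaction energy, -23.2 kcal/mol: the more downhill half has its saddle points at a median of 40%, the other half at 40%: within a point of each other: in this class the two halves do not part; this step is of the less downhill half. Three classes computed alike, in the order of their median reaction energies, each with that median and with the median of how far the bonds have come at its saddle points: 67 steps of the kind a diimide reduction of an alkyne: -89.5 kcal/mol, 15%; this step's own class, 90 steps: -23.2 kcal/mol, 40%; 73 steps of the kind a 1,5-shift of an acyl group between the two oxygens of an enol ester of a 1,3-dicarbonyl compound: +0.3 kcal/mol, 50%. A next step of this step's class has one point to allow for around the class's median: eight of ten or more of its steps keep within that. B3LYP-D3(BJ)/def2-SVP puts this step's barrier too high: on the same geometries ωB97M-V/def2-TZVP gives 37.1 kcal/mol. For steps of this kind ωB97M-V/def2-TZVP puts the reaction energy about 10 kcal/mol lower than B3LYP-D3(BJ)/def2-SVP does, which would make it about -33 kcal/mol for this step. At ωB97M-V/def2-TZVP the median reaction energy for this step's class would be about -33 kcal/mol in place of -23.2 kcal/mol.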